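`N#CC/[CH:8]=[S+:2]/[O-:5].CC(C)(C)[C:6]#[CH:7]>>CC(C)(C)[C:6]1=[CH:7][C@H:8](CC#N)[S:2][O:5]1`

`N#CC/[CH:8]=[S+:2]/[O-:5].FC(F)(F)[C:6]#[CH:7]>>N#CC[C@H:8]1[S:2][O:5][C:6](C(F)(F)F)=[CH:7]1`

As drawn, from left to right, either reaction is a 1,3-dipolar cycloaddition of a sulfine (a thiocarbonyl oxide) to an alkyne.

The single change between the two structures is the group on C6 of the alkyne: a tert-butyl group in the tert-butyl member, a trifluoromethyl group in the trifluoromethyl member. The sulfine is the same molecule in both. Its C8 carries one hydrogen and a cyanomethyl group and is double-bonded to S2; S2 bears a formal positive charge and is singly bonded to O5, which bears a formal negative charge. The alkyne is terminal: C7 carries one hydrogen, and a triple bond joins it to C6. In both members two bonds form, C8-C7 and O5-C6, and none breaks. C8-S2 drops to a single bond, and C7-C6 drops to a double bond. The varied group stands directly on C6, an atom that gains a bond, and next to C7, which gains one as well. Each product is a ring of five atoms, S2, O5, C6, C7 and C8, with sulfur and oxygen adjacent and no formal charges. In that ring C6 carries the varied group, and C8 holds its hydrogen and its cyanomethyl group as a stereocentre.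

Either member's barrier starts from the separated molecules; at 1.0 kcal/mol or less a gap counts as too close to call; all barriers here come from one level, B3LYP-D3(BJ)/def2-SVP, in the gas phase; both kinds of energy are asked on one set of geometries, optimised at B3LYP-D3(BJ)/def2-SVP, with the harmonic frequencies from there; a free energy here means 298.15 K and an ideal gas at 1 atm for every molecule; from two separated molecules a barrier in free energy also counts the free motion that is lost when the two move as one at the saddle point, which the electronic energy leaves out. In electronic energy the calculation gives 6.9 kcal/mol for the tert-butyl member and 8.7 kcal/mol for the trifluoromethyl member: the tert-butyl member has the lower one, by 1.8 kcal/mol. In free energy the barrier is 20.1 kcal/mol for the tert-butyl member and 21.6 kcal/mol for the trifluoromethyl member: the two lie 1.5 kcal/mol apart, and the tert-butyl member has the lower barrier. From electronic energy to free energy the tert-butyl member's barrier moves by +13.2 kcal/mol and the trifluoromethyl member's by +12.9 kcal/mol; the gap, the trifluoromethyl member's barrier less the tert-butyl member's, goes from +1.8 kcal/mol to +1.5 kcal/mol: a move of 0.3 kcal/mol. For the 562 pairs counted in this class, which 457 reactions make up, the same change of the kind of energy moves a barrier by 13.5 kcal/mol in the median and a pair's gap by 0.4 kcal/mol, sizes without sign; eight of ten gaps move by 0.7 kcal/mol or less; where the gap is called in electronic energy, in 276 pairs, the order holds in free energy in 221, turns in none and is too close to call in 55; this pair is one of those counted. As for a further pair of this class, take the gap in electronic energy as the estimate of the gap in free energy, usually to within 0.7 kcal/mol; a barrier by itself moves by 13.5 kcal/mol in the median, at least twice as far as a gap (0.4 kcal/mol); how true the harmonic treatment is lies outside these numbers. With 0.3 kcal/mol, the move of this pair's gap lies within the 0.7 kcal/mol that eight of ten keep; the order of the two holds, with the tert-butyl member the lower in electronic energy as in free energy.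

How often such an estimate holds was counted on some computed cases of the class; for further cases it may hold less often.

A basis as small as def2-SVP describes oxidised sulfur poorly. Outside that comparison, on the same geometries, the more reliable ωB97M-V/def2-TZVP gives electronic barriers of 18.0 kcal/mol for the tert-butyl member and 18.6 kcal/mol for the trifluoromethyl member. By those values the two barriers are too close to rank. In free energy, by the same corrections as above, they become 31.2 kcal/mol for the tert-butyl member and 31.5 kcal/mol for the trifluoromethyl member, so there the two barriers are too close to rank.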